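`O=[S@:9](c1ccc(Br)cc1)[O:4][CH2:6][C:7](Cl)=[CH2:5]`

The bonds at stake are C5-S9 and C6-O4, in the step `O=[S@:9](c1ccc(Br)cc1)[O:4][CH2:6][C:7](Cl)=[CH2:5]>>O=[S:9](c1ccc(Br)cc1)([CH2:5][C:7](Cl)=[CH2:6])=[O:4]`. The step drawn here, read from left to right, is a [2,3] rearrangement of an allyl sulfinate to an allyl sulfone. In the reactant, S9 carries the aryl ring, a doubly bonded oxygen and O4. O4 is tied to C6, C6 is tied to C7, and C7 bears the chlorine and is double-bonded to C5. In the drawn product, C5-S9 is the new bond, and C6-O4 is lost. Around these two changes, C5-C7 drops to a single bond, C7-C6 rises to a double bond, and O4-S9 rises to a double bond. S9, O4, C6, C7 and C5 are the reacting atoms, and at the transition state they form a ring of five atoms.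

How high does the saddle point of this step lie? What does that figure become when the kind of energy changes, and from which point is it counted? What follows is electronic energy at ωB97M-V/def2-TZVP on geometries from B3LYP-D3(BJ)/def2-SVP in the gas phase, with each barrier counted from the reactant at its lowest located minimum, wherever nothing else is named. The calculation assigns the step a barrier that comes to 37.7 kcal/mol above the reactant at its lowest located minimum, in electronic energy at ωB97M-V/def2-TZVP//B3LYP-D3(BJ)/def2-SVP in the gas phase.

The terms now enter one at a time, starting from this bare electronic energy. Zero-point energy comes in first. Its inclusion gives a barrier that comes to 36.5 kcal/mol above the reactant at its lowest located minimum, in electronic energy with zero-point energy at ωB97M-V/def2-TZVP//B3LYP-D3(BJ)/def2-SVP in the gas phase. Thermal terms are the next addition, and they give a barrier that comes to 36.2 kcal/mol above the reactant at its lowest located minimum, in enthalpy at ωB97M-V/def2-TZVP//B3LYP-D3(BJ)/def2-SVP in the gas phase. Passing to free energy, the step shows a barrier that comes to 37.2 kcal/mol above the reactant at its lowest located minimum, in free energy (harmonic, 1 atm) at ωB97M-V/def2-TZVP//B3LYP-D3(BJ)/def2-SVP in the gas phase. The low modes are the next term to treat differently. Their treatment yields a barrier that comes to 36.8 kcal/mol above the reactant at its lowest located minimum, in free energy (low modes after Grimme, 1 atm) at ωB97M-V/def2-TZVP//B3LYP-D3(BJ)/def2-SVP in the gas phase.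

One choice of reference remains. A standard state names the reference at which each species enters a free energy: for a dissolved species, a fixed concentration; for a gas, a fixed pressure. With the harmonic treatment, the molar reference gives a barrier that comes to 37.2 kcal/mol above the reactant at its lowest located minimum, in free energy (harmonic, 1 M) at ωB97M-V/def2-TZVP//B3LYP-D3(BJ)/def2-SVP in the gas phase. With the low modes treated as before, it gives a barrier that comes to 36.8 kcal/mol above the reactant at its lowest located minimum, in free energy (low modes after Grimme, 1 M) at ωB97M-V/def2-TZVP//B3LYP-D3(BJ)/def2-SVP in the gas phase. The barrier, counted from the reactant at its lowest located minimum, moves by 0.9 kcal/mol when free energy (low modes after Grimme, 1 M) takes the place of electronic energy at B3LYP-D3(BJ)/def2-SVP in the gas phase: the two values count as about the same.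

There remains the starting point of the count. The reactant end of the path is a minimum of its own. Counted from there, the step has a barrier that comes to 36.2 kcal/mol above the minimum at the reactant end of the path, in electronic energy at ωB97M-V/def2-TZVP//B3LYP-D3(BJ)/def2-SVP in the gas phase.

Where does the step lead? The step shows a reaction energy that comes to -11.7 kcal/mol between the minima at the two ends of the path, in electronic energy at ωB97M-V/def2-TZVP//B3LYP-D3(BJ)/def2-SVP in the gas phase. The same step shows a reaction energy that comes to 2.5 kcal/mol between the minima at the two ends of the path, in electronic energy at B3LYP-D3(BJ)/def2-SVP in the gas phase.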